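Let us read the drawing before anything else. The reactant is `[H]/N=[C:9]1/N[C:5]1(O)[O:2][CH:7]=O`: a ring of three atoms made of C9, a nitrogen and C5. C9 carries a double bond to an imine nitrogen outside the ring. C5 carries a hydroxyl group and the oxygen O2, and O2 in turn is bonded to the formyl carbon C7, which has its own carbonyl oxygen. The product is `[H]/N=[C:9](/N[C:5](O)=[O:2])[CH:7]=O`, an open chain.

Setting the two drawings side by side, we count the changes. C5-C9 breaks, so the small ring is gone in the product. C7-O2 breaks, and C9-C7 forms, so the formyl group sits on carbon in the product where it sat on oxygen in the reactant. C5-O2 rises to a double bond, the carbonyl of the acid group beside the nitrogen. The four atoms C7, O2, C5 and C9 make up the ring of reacting atoms at the saddle point.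

What would one say from the drawings alone? The forecaster reasoned that opening the small ring lets the lone pairs on O2 push toward C5. It reasoned that this same push weakens the hold of O2 on C7, so that C7-O2 should be stretched as soon as the ring bond loosens. The forecaster therefore expected the breaking of C7-O2 to be further advanced than the making of C9-C7, with C7 still at a distance from C9. On the height of the barrier, the forecaster thought that a four-centre transfer of an acyl group is awkward. It reasoned that the opening of the ring and the new carbonyl pull the other way, and it guessed a value between these two considerations.

Now the picture at the saddle point. The calculation gives C5-C9 at 1.83 Å and C7-O2 at 1.60 Å and C9-C7 at 2.19 Å at the transition state. On the oxygen side of the formyl carbon: the forecast of 1.90 Å for C7-O2 came out 0.30 Å too long. On its carbon side: the forecast of 2.10 Å for C9-C7 came out 0.09 Å too short, which counts as a hit.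

Lengths alone do not tell us how much bonding is left, so we turn to bond orders, and a word on what these are: the bond orders are of Wiberg's kind, in the IAO basis and the charges are IAO charges, at B3LYP-D3(BJ)/def2-SVP on the data set's geometries. For the ring bond the calculation gives a bond order of 0.38 for C5-C9 at the transition state, and for the new bond a bond order of 0.27 for C9-C7. Put as shares of each bond's own change, C5-C9 has made 57% of its change in bond order, and C9-C7 has made 28% of its change in bond order. For this pair the comparison is clear: C5-C9 is further along than C9-C7 at the transition state. The bond from the formyl carbon to oxygen comes next, where the calculation gives a bond order of 0.62 for C7-O2 at the transition state, and C7-O2 has made 43% of its change in bond order. On C7-O2 against C9-C7: the blind forecast that C7-O2 would be further along than C9-C7 at the transition state has the numbers leaning in its favour: they put C7-O2 ahead, though not by enough on every measure for a firm call. The fourth bond of the ring shows a bond order of 1.15 for C5-O2 at the transition state. Where does the saddle point stand between the two sides? The calculation says that on average the three forming and breaking bonds stand at 43% of their change in bond order, and the transition state is central.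

Who carries charge in that four-membered arrangement? The calculation puts 0.58 e on C5 at the transition state and -0.43 e on O2. On the two carbons of the new bond it puts 0.35 e on C7 and 0.07 e on C9.

Only now do we ask how high the barrier is, and for that we need a convention: energies are given in electronic energy at B3LYP-D3/TZVP in the gas phase, unless something else is named, and a barrier is counted from the reactant as the data set optimised it on its own. Bond orders and charges are ours, at B3LYP-D3(BJ)/def2-SVP on the geometries of the RGD1 data set; the energies are that set's own, at B3LYP-D3/TZVP; the set assigned the saddle point to this reaction with a trained classifier, and it reports no path followed from it at a DFT level. The data set lists this step in the opposite direction: the side told here as the reactant is the one that it lists as the product, and the barrier told here is counted from the data set's own energies of the saddle point and of that side.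

The calculation gives a barrier of 40.3 kcal/mol in electronic energy at B3LYP-D3/TZVP in the gas phase (above the reactant as the data set optimised it on its own). On that height: the blind forecast of 28.0 kcal/mol for the barrier in electronic energy at B3LYP-D3/TZVP in the gas phase (above the reactant as the data set optimised it on its own) came out 12.3 kcal/mol too low. How do the two sides compare? The calculation gives a -52.6 kcal/mol reaction energy in electronic energy at B3LYP-D3/TZVP in the gas phase (between the molecules of the two sides, each as the data set optimised it on its own). For the way back, from the open chain to the small ring, the calculation gives a reverse barrier in electronic energy at B3LYP-D3/TZVP in the gas phase (above the product as the data set optimised it on its own) that comes to 93.0 kcal/mol.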